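Across this step every bond stays in place, and the start and the end carry the same drawing. What changes is the orientation of two ring systems about the single bond that connects them. The two cases are `[cH:7]1c(ccc2[nH][cH:10][c:4]([c:3]12)-[c:5]1[c:8]2[cH:9]cccc2cc[c:6]1[OH:1])F` (case A), in which C5 of a naphthalene is bonded to C4 in the pyrrole ring of a fluorinated indole, and `[c:18]1(-[n:11]2[c:17]([S:15]CC(O)=O)nc3[c:14]2nccc3)[cH:12]ccc2cccc[c:13]12` (case B), in which C18 of a naphthalene is bonded to N11 of an imidazole ring fused to a pyridine. A neural network potential named OrbMol v2 provided both energies and geometries. In both structures the rotating bond leaves a naphthalene carbon and enters a ring that contains nitrogen, and that ring is itself fused to a further ring. Each shows a biaryl-type turn through the plane. The bond is carbon to carbon in case A and nitrogen to carbon in case B. Away from that bond, case A has a fluorine on the benzene ring of its indole, while case B has a ring nitrogen in its pyridine and an acetic acid chain attached through sulfur. These molecules differ in more than the groups beside the axis. The flanking positions can be read from the drawings. Around C5-C4 of case A, C8 belongs to a fused ring, C6 bears a hydroxy group, C10 bears a hydrogen and C3 belongs to a fused ring. Going through the plane brings C6 of case A past C10 and C8 past C3. Around N11-C18 of case B, C14 belongs to a fused ring, C17 bears a sulfur substituent, C12 bears a hydrogen and C13 belongs to a fused ring. In this molecule the heteroatom substituent stands on the azole side of the axis, whereas in the other it stands on the naphthalene side. In the flat form of case B C17 lines up with C12, and C14 with C13. Each path runs from the start through its saddle point to the end. The potential was built to copy ωB97M-V/def2-TZVPD. Atom O1 is the oxygen of the hydroxy group, H10 sits beside the indole nitrogen, and H9 and H7 are ring hydrogens on the naphthalene and the indole. The twist about C5-C4 of case A moves from about 60° through 17° in the transition state to about 60°. Where C6 of case A passes C10, the nearest approach is O1···H10 at 2.05 Å. At the transition state, where C8 of case A meets C3, H9···H7 is down to 1.61 Å. C5-C4 of case A is 1.48 Å before the turn, 1.50 Å at the saddle and 1.48 Å after the turn. The angle C5-C4-C3 of case A moves from 127° through 138° at the saddle to 127°. Atom S15 carries a methylene group ending in a carboxylic acid. At the saddle point the twist about N11-C18 of case B comes to 5°; it is about 80° before the turn and about 70° after the turn. Where C17 of case B passes C12, S15···H12 closes to 2.15 Å in the transition structure. Counting starts at the starting minimum, with gas-phase electronic energy. The first turn passes over a barrier of 20.9 kcal/mol for case A, and the second requires a climb of 27.6 kcal/mol to the saddle point for case B. Each barrier comes from one starting conformer only. The end minus the start of case A is 0.0 kcal/mol, too little to call one the lower. One transition state was computed for each molecule, and others may exist. The end of case B lies at 0.7 kcal/mol against the start, which counts as level. From case A to case B the barrier goes up by 6.7 kcal/mol.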